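The forecaster could see the drawn structures and the bonds that change, but it could see no number of the calculation. The step as drawn is `C[N:4]=[N+:6]=[N-:2].FC(F)[C:3]#[CH:8]>>C[n:4]1[n:6][n:2][c:3](C(F)F)[cH:8]1`. As drawn, from left to right, this step is a 1,3-dipolar cycloaddition of an azide to an alkyne. Partner A is `C[N:4]=[N+:6]=[N-:2]`, which bears N2, N4 and N6, and partner B is `[CH:8]#[C:3]C(F)F`, which bears C3 and C8. In the azide, the methyl group stands on N4, N6 lies in the middle of the chain and N2 is the free end. In the alkyne, C3 carries the difluoromethyl group and C8 carries a hydrogen. Two bonds form, N4-C8 and N2-C3. The product is a ring of five atoms: all three nitrogens of the azide and both alkyne carbons.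

The forecaster reasoned that thermal additions of uncatalysed azides would be slow. It expected a free energy barrier that would carry an entropic cost for bringing two molecules together. The forecaster argued that the difluoromethyl group would make C3 the better acceptor for the terminal nitrogen N2, a premise that is probably mistaken, since such a group usually makes the far carbon, C8, the better acceptor. On that premise it expected N2-C3 to be the more advanced bond, and it expected N4-C8 to stay longer at the transition state. Both forming bonds should stay long next to their final lengths, and the alkyne should bend only moderately. The forecaster concluded that the transition state would be central.

The optimised saddle point of the calculation has a single imaginary frequency of 404i cm-1. From the reactants to the product, the path runs in one stage. The height of the saddle point is the next question. What follows is free energy (low modes after Grimme, 1 M) at ωB97M-V/def2-TZVP on geometries from B3LYP-D3(BJ)/def2-SVP in the gas phase, with each barrier counted from the separated molecules, wherever nothing else is named. The electronic climb can be split between the two partners and the contact between them. The 16.7 kcal/mol of electronic energy to distort partner A, the 7.4 kcal/mol of electronic energy to distort partner B and the electronic interaction energy of -12.3 kcal/mol between them add up to the barrier of 11.8 kcal/mol in electronic energy above the separated molecules at B3LYP-D3(BJ)/def2-SVP in the gas phase. Comparing the partners, the electronic distortion energy of partner B at B3LYP-D3(BJ)/def2-SVP in the gas phase, 7.4 kcal/mol, is smaller than that of partner A, 16.7 kcal/mol. The free energy climb comes next. Level after level on the same structures (the saddle point and the minima on both sides, from B3LYP-D3(BJ)/def2-SVP), the barrier in free energy (low modes after Grimme, 1 M) above the separated molecules in the gas phase reads 23.0 kcal/mol at B3LYP-D3(BJ)/def2-SVP, 22.4 kcal/mol at B3LYP-D3(BJ)/6-31G(d), 26.6 kcal/mol at B3LYP-D3(BJ)/def2-TZVP, 26.3 kcal/mol at M06-2X/6-31G(d) and 28.2 kcal/mol at ωB97M-V/def2-TZVP. The blind forecast of 28.0 kcal/mol for the barrier in free energy (low modes after Grimme, 1 M) above the separated molecules at ωB97M-V/def2-TZVP//B3LYP-D3(BJ)/def2-SVP in the gas phase turned out 0.2 kcal/mol too low, which counts as a hit. The step as a whole carries a reaction energy that comes to -64.0 kcal/mol between the separate, relaxed molecules of the two sides, in free energy (low modes after Grimme, 1 M) at ωB97M-V/def2-TZVP//B3LYP-D3(BJ)/def2-SVP in the gas phase.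

Attention now turns to the two forming bonds at the saddle point. Where the methyl-bearing nitrogen meets the alkyne carbon with the hydrogen, the geometry has N4-C8 measuring 2.16 Å at the transition state. The forecast of 2.30 Å for N4-C8 turned out 0.14 Å too long, which counts as a hit. Where the free end of the azide meets the carbon with the difluoromethyl group, the geometry has N2-C3 measuring 2.22 Å. The forecast of 2.15 Å for N2-C3 turned out 0.07 Å too short, which counts as a hit. The guess that N4-C8 would stay longer than N2-C3 does not hold, however, as N4-C8 is slightly shorter. Both bonds finish in the ring, with N4-C8 measuring 1.36 Å at the product end of the path and N2-C3 measuring 1.36 Å.

For the next measure, bond orders are Wiberg bond orders in the IAO basis and charges are IAO charges, at B3LYP-D3(BJ)/def2-SVP. The saddle point carries N4-C8 with a bond order of 0.29 at the transition state and N2-C3 with a bond order of 0.27. The bonds inside the two partners carry N4-N6 with a bond order of 1.47, N6-N2 with a bond order of 2.14 and C8-C3 with a bond order of 2.56. For each forming bond, N4-C8 has covered 22% of the way to its product bond order, and N2-C3 has covered 20% of the way to its product bond order. N4-C8 and N2-C3 are about equally far along at the transition state, with a synchronicity of 0.94 at the transition state. Along the path N4-C8 and N2-C3 change together. The two forming bonds have made 21% of their change in bond order on average at the transition state. The blind forecast that the transition state would be central does not hold: the saddle point is early.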